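Look at the two drawings with me, and take the forecaster's first thought as your own for a moment. The forecaster pictured two substituents trading places between neighbouring carbons in one event. It reasoned that the four reacting atoms would make a puckered ring in which each migrating group would bridge both carbons at once.

Here are the drawings. The reactant is `N[C@@H:9]([NH:1]O)[CH2:3][OH:8]` and the product is `N[C@H:9]([OH:8])[CH2:3][NH:1]O`. What changes between them? C3-O8 breaks and C9-O8 forms. C9-N1 breaks and C3-N1 forms. The carbon-carbon bond joining C3 and C9 is drawn the same on both sides, so the four reacting atoms close a ring of four.

How high did the forecaster think the barrier would be? The forecaster argued that such a double exchange should be costly, because two strong bonds would be partly broken at one moment and charge separation would build up. It thought that the amino group on C9 could donate its lone pair as N1 departs, so that the cost would be tempered. The forecaster judged that C3 would have no such help, and it concluded that the barrier should lie above that of ordinary polar steps.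

Where did it place the transition state? The forecaster assumed that reactant and product would be of comparable stability, so that the transition state should be central. For the bridging oxygen it expected both of its changing bonds to be stretched to about the same length, and it guessed that the breaking one would be marginally the longer.

Now to the calculation, geometry first. The saddle point shows lengths of 2.05 Å for C3-N1 and 2.20 Å for C9-O8 and 1.89 Å for C3-O8 and 2.41 Å for C9-N1 at the transition state. On the oxygen's two bonds: C9-O8 at the transition state, 2.20 Å, is longer than C3-O8, 1.89 Å.

How far has each bond changed there? A word on terms: by bond order is meant the Wiberg bond order in the IAO basis, by charge the IAO charge, at B3LYP-D3(BJ)/def2-SVP on the data set's geometries. On the two breaking bonds: C3-O8 has made 56% of its change in bond order at the transition state, and C9-N1 has made 84% of its change in bond order. On the two forming bonds: C3-N1 has made 36% of its change in bond order, and C9-O8 has made 19% of its change in bond order. For the four as a group, on average the four forming and breaking bonds stand at 49% of their change in bond order. The calculation also gives a synchronicity of 0.71 at the transition state.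

Next you need energies, and a convention for them: barriers are counted from the reactant as the data set optimised it on its own; unless something else is named they are given in electronic energy, in the gas phase, at B3LYP-D3/TZVP. The energies are the RGD1 data set's own, at B3LYP-D3/TZVP; the set assigned the saddle point to this reaction with a trained classifier and reports no path followed from it at a DFT level; bond orders and charges are ours, at B3LYP-D3(BJ)/def2-SVP on the data set's geometries. The calculation gives a barrier in electronic energy at B3LYP-D3/TZVP in the gas phase (above the reactant as the data set optimised it on its own) that comes to 74.0 kcal/mol. Between the two sides it gives a -6.5 kcal/mol reaction energy in electronic energy at B3LYP-D3/TZVP in the gas phase (between the molecules of the two sides, each as the data set optimised it on its own). For the way back it gives a reverse barrier of 80.5 kcal/mol in electronic energy at B3LYP-D3/TZVP in the gas phase (above the product as the data set optimised it on its own).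

What became of each item? On the barrier: the blind forecast of 48.0 kcal/mol for the barrier in electronic energy at B3LYP-D3/TZVP in the gas phase (above the reactant as the data set optimised it on its own) was 26.0 kcal/mol too low. On the position of the transition state: the blind forecast that the transition state would be central holds: this is a central transition state. On the forming bond of the oxygen: the blind forecast of 1.98 Å for C9-O8 at the transition state was 0.22 Å too short. On its breaking bond: the forecast of 2.05 Å for C3-O8 was 0.16 Å too long.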